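The bonds to make in `CN(C)C(=O)[c:5]1[n:2][n:9][cH:8][n:4][n:6]1.[CH:1]#[CH:7]>>CN(C)C(=O)[C@@:5]12[N:2]=[N:9][C@@H:8]([N:4]=[N:6]1)[CH:7]=[CH:1]2` are C5-C1 and C8-C7, and the drawing marks neither of them as anything but new. What else has to change? Read the labels with care. C5 carries the dimethylamide group, C8 carries a hydrogen, and the two stand opposite each other in the ring, with N2 and N9 on one side and N6 and N4 on the other. C5 is joined to C1 and C8 to C7, so a bridge of two carbons comes to span the ring. The ring bonds have to be redrawn as well: C5-N2, C5-N6, N9-C8 and N4-C8 drop to single bonds, N2-N9 and N6-N4 rise to double bonds, and C1-C7 is drawn double where it was triple.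

As drawn, from left to right, this step is a Diels-Alder reaction of an azine with an alkyne.

What has to be known now? How much energy stands between the separated molecules and this bridged product? Is the answer one number, or several? And where does the step end?

No figure means anything until its terms are fixed, and here they are: here the level is ωB97M-V/def2-TZVP//B3LYP-D3(BJ)/def2-SVP in the gas phase, energies are told in electronic energy and a barrier is measured from the separated molecules, save where something else is named. On those terms, the calculation finds a barrier of 12.5 kcal/mol in electronic energy above the separated molecules at ωB97M-V/def2-TZVP//B3LYP-D3(BJ)/def2-SVP in the gas phase.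

Does that figure belong to the saddle point alone, or to the method as well? The test is to keep the structures and work out the energy anew: with the saddle point and the minima on both sides kept as optimised at B3LYP-D3(BJ)/def2-SVP, the barrier in electronic energy above the separated molecules in the gas phase comes to 7.7 kcal/mol at B3LYP-D3(BJ)/def2-SVP, 10.8 kcal/mol at M06-2X/6-311+G(d,p), 8.0 kcal/mol at M06-2X/6-31G(d), 7.4 kcal/mol at PBE0-D3(BJ)/def2-TZVP and 12.5 kcal/mol at ωB97M-V/def2-TZVP.

A sceptic then wants each value set against the level that produced the geometries. Take one treatment: from B3LYP-D3(BJ)/def2-SVP to M06-2X/6-311+G(d,p)//B3LYP-D3(BJ)/def2-SVP the barrier, counted from the separated molecules, rises by 3.1 kcal/mol; both barriers are in electronic energy in the gas phase. Next comes a second treatment: from B3LYP-D3(BJ)/def2-SVP to M06-2X/6-31G(d)//B3LYP-D3(BJ)/def2-SVP the barrier, counted from the separated molecules, moves by 0.3 kcal/mol: the two values count as about the same; both barriers are in electronic energy in the gas phase. Then comes a third: from B3LYP-D3(BJ)/def2-SVP to PBE0-D3(BJ)/def2-TZVP//B3LYP-D3(BJ)/def2-SVP the barrier, counted from the separated molecules, moves by 0.3 kcal/mol: the two values count as about the same; both barriers are in electronic energy in the gas phase.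

That leaves the end of the path. The step ends in a -39.2 kcal/mol reaction energy in electronic energy between the minima at the two ends of the path at B3LYP-D3(BJ)/def2-SVP in the gas phase. It also carries a -39.4 kcal/mol reaction energy in electronic energy between the minima at the two ends of the path at ωB97M-V/def2-TZVP//B3LYP-D3(BJ)/def2-SVP in the gas phase.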